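In `Brc1ccc([C:6](=[CH:9]/[CH:5]=[CH2:7])/[CH:4]=[CH:2]\[CH3:10])cc1>>Brc1ccc([C:6](/[CH:9]=[CH:5]\[CH3:7])=[CH:4]/[CH:2]=[CH2:10])cc1` the bond to be made is H10-C7 and the bond to be broken is H10-C10. As drawn, from left to right, this step is a [1,7]-sigmatropic hydrogen shift. The reactant is an open-chain conjugated triene with a chain of seven carbon atoms: C7, C5, C9, C6, C4, C2, C10. Its three double bonds are C5-C7, C6-C9 and C2-C4, and the single bonds C9-C5 and C4-C6 link them. C7 is a methylene end, bonded to C5 and bearing two hydrogens. C10 is a methyl group on C2, and H10 is one of its three hydrogens. C5, C9, C4 and C2 each bear one hydrogen. C6, the middle atom of the chain, bears no hydrogen; its third substituent is a phenyl ring with bromine para to C6. The double bond C2-C4 is drawn cis, with C6 and C10 on one side, and at the double bond C6-C9 the atoms C4 and C5 stand on one side. H10 passes from C10 to C7, from one end of the chain to the other. Along the chain, C10-C2, C4-C6 and C9-C5 each rises to a double bond, while C2-C4, C6-C9 and C5-C7 each drops to a single bond. The product has a methylene end at C10 and a methyl group at C7, which now holds the former H10. Stripped of its labels, the product is the same structure as the reactant, `C=C/C=C(\C=C/C)c1ccc(Br)cc1`. Barriers from the reactant at its lowest located minimum, in electronic energy, in the gas phase, on geometries optimised at B3LYP-D3(BJ)/def2-SVP. Between M06-2X/def2-TZVP and ωB97M-V/def2-TZVP this step's barrier moves by +1.6 kcal/mol: from 25.6 kcal/mol to 27.2 kcal/mol. Among the 151 steps of its class computed alike the median move is +1.4 kcal/mol; between +1.0 kcal/mol and +1.9 kcal/mol lie eight of ten: this step lies inside that span. In eight of ten or more of these steps the class's median, added to the barrier at M06-2X/def2-TZVP, gave the barrier at ωB97M-V/def2-TZVP to within 0.5 kcal/mol: on a next step of the class computed alike allow for that much. Tried on this step: 27.0 kcal/mol expected, 27.2 kcal/mol found at ωB97M-V/def2-TZVP: off by 0.2 kcal/mol, inside the allowance.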